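Question: how high is the barrier for the splitting of `CC(=O)NCCO` into `[H]/N=C\CO` and `CC=O`, and how does the number differ among the levels applied to one set of optimised structures?

Answer. Begin with the bonds. In the labelled reactant `C[C:4](=O)[NH:9][CH2:6]CO` the carbonyl carbon C4 is joined to the nitrogen N9, and N9 is joined to the carbon C6, which carries the hydrogen H6. One bond is made: C4-H6 forms. Two bonds are given up: C6-H6 breaks and N9-C4 breaks. C6-N9, drawn single in the reactant, rises to a double bond in the imine. H6 thus travels from C6 to C4 while the acetyl group leaves N9 and becomes the aldehyde. At the saddle point the reacting atoms C4, N9, C6 and H6 form a ring of four atoms.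

The saddle point and the minima on both sides of it were optimised at B3LYP-D3(BJ)/def2-SVP; each further level is a single point on those structures. What does the climb to the four-membered ring cost, and where does the product pair lie against the reactant? A convention comes ahead of any energy: unless something else is named, an energy here is an electronic energy at B3LYP-D3(BJ)/def2-SVP in the gas phase, and a barrier is counted from the minimum at the reactant end of the path. For the geometry's own level the answer is an 89.1 kcal/mol barrier in electronic energy above the minimum at the reactant end of the path at B3LYP-D3(BJ)/def2-SVP in the gas phase. The product side stands at a 33.1 kcal/mol reaction energy in electronic energy between the minima at the two ends of the path at B3LYP-D3(BJ)/def2-SVP in the gas phase.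

Which numbers do the two other levels give? The calculation finds an 89.9 kcal/mol barrier in electronic energy above the minimum at the reactant end of the path at M06-2X/def2-TZVP//B3LYP-D3(BJ)/def2-SVP in the gas phase. Set against the geometry's own level, in electronic energy in the gas phase, the change from B3LYP-D3(BJ)/def2-SVP to M06-2X/def2-TZVP//B3LYP-D3(BJ)/def2-SVP moves the barrier, counted from the minimum at the reactant end of the path, by 0.8 kcal/mol, which counts as about the same. Between the two ends of the path it yields a 33.5 kcal/mol reaction energy in electronic energy between the minima at the two ends of the path at M06-2X/def2-TZVP//B3LYP-D3(BJ)/def2-SVP in the gas phase.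

The remaining single point returns an 89.4 kcal/mol barrier in electronic energy above the minimum at the reactant end of the path at ωB97M-V/def2-TZVP//B3LYP-D3(BJ)/def2-SVP in the gas phase. Its product side comes out as a 32.4 kcal/mol reaction energy in electronic energy between the minima at the two ends of the path at ωB97M-V/def2-TZVP//B3LYP-D3(BJ)/def2-SVP in the gas phase. As for the shift, in electronic energy in the gas phase, the change from B3LYP-D3(BJ)/def2-SVP to ωB97M-V/def2-TZVP//B3LYP-D3(BJ)/def2-SVP moves the barrier, counted from the minimum at the reactant end of the path, by 0.3 kcal/mol, which counts as about the same.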